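Which bonds have to be made and which broken in `CO[C:9]1=[C:3](Cl)[C@@H:7]2CC[C@H:6]1[C:4]2=[O:1]>>CO[C:9]1=[CH:6]CC[CH:7]=[C:3]1Cl.[C-:4]#[O+:1]`? As drawn, from left to right, this step is a cheletropic loss of carbon monoxide from a cyclic ketone to a diene.

What has to go? Two bonds break, C7-C4 and C6-C4. They are the two single bonds that tie the carbonyl carbon C4 into the reactant `CO[C:9]1=[C:3](Cl)[C@@H:7]2CC[C@H:6]1[C:4]2=[O:1]`. With both of them lost, C4 leaves with O1 as carbon monoxide, `[C-]#[O+]`.

What has to be made? No pair of atoms that starts unbonded is joined in this step. The making happens in bonds that are already there. C7-C3 rises to a double bond. C9-C6 rises to a double bond. C3-C9 drops to a single bond. C4-O1 is drawn as a double bond in the ketone and as a triple bond in carbon monoxide, where C4 carries a formal negative charge and O1 a formal positive one.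

How are these atoms arranged in the reactant? A six-membered ring runs through C9, C3, C7, two methylene groups and C6. The carbonyl carbon C4 is bonded to both C6 and C7, and it spans that ring as a one-atom bridge. This bridge closes two five-membered rings as well: one through C4, C7, C3, C9 and C6, the other through C4, C7, the two methylene groups and C6.

What sits on and beside the reacting atoms? C9 bears a methoxy group and C3 bears a chlorine atom. C6 and C7 each carry one hydrogen and one methylene neighbour. C6 stands next to C9, and C7 stands next to C3. The two breaking bonds therefore differ as drawn: C6-C4 starts from the carbon beside the methoxy-bearing carbon, and C7-C4 from the carbon beside the chlorine-bearing carbon. C4 itself bears only O1, C6 and C7.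

What is left behind? The six-membered ring stays in the diene `CO[C:9]1=[CH:6]CC[CH:7]=[C:3]1Cl`. Its diene unit runs through C6, C9, C3 and C7, with the methoxy group still on C9 and the chlorine atom still on C3. C6 and C7 keep their hydrogens and are stereocentres only in the reactant. The two methylene groups still link them.

Energies are electronic, at B3LYP-D3(BJ)/def2-SVP in the gas phase, counted from the minimum at the reactant end of the path; how far a bond has come means the share made of its change in Wiberg bond order between the path's two ends. The step has a barrier of 33.4 kcal/mol and a reaction energy of +4.1 kcal/mol. The saddle point in numbers: C7-C4 2.03 Å (bond order 0.44) and C6-C4 2.13 Å (bond order 0.38). On the mean the two breaking bonds have come 55% of their way at the saddle point; the 333 steps of its class computed alike show a median of 58%, eight of ten between 56% and 60%: this step lies at the lower edge of that span, within a point of its end. Of these steps the half with a reaction energy of +28.4 kcal/mol or under has its saddle points at a median of 57%, the other half at 58%: within a point of each other: in this class the two halves do not part; this step is of the less uphill half. Three classes, computed alike and ordered by their median reaction energies, each with that median and, behind it, the median of how far the bonds have come at its saddle points: 1,461 steps of the kind a 1,3-dipolar cycloaddition of a nitrile oxide to an alkene: -34.6 kcal/mol, 26%; 68 steps of the kind a [2+2] cycloaddition of two ketenes to a cyclobutane-1,3-dione: -27.8 kcal/mol, 39%; this step's own class, 333 steps: +28.4 kcal/mol, 58%. In this step's class the bonds have come within 2 points of the class's median in eight of ten or more of the steps: so much to allow for on a next step of the class. At the more reliable ωB97M-V/def2-TZVP the median reaction energy for the 1,3-dipolar cycloaddition of a nitrile oxide to an alkene would be about -45 kcal/mol in place of -34.6 kcal/mol.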